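`O=c1o[cH:4][cH:1][cH:7][c:5]1C(F)(F)F.CS[C:8]#[CH:2]>>CS[C:8]1=[CH:2][C@H:4]2OC(=O)[C@:5]1(C(F)(F)F)[CH:7]=[CH:1]2`

`O=c1o[cH:4][cH:1][cH:7][c:5]1C(F)(F)F.FC(F)(F)[C:8]#[CH:2]>>O=C1O[C@@H:4]2[CH:1]=[CH:7][C@@:5]1(C(F)(F)F)[C:8](C(F)(F)F)=[CH:2]2`

The two reactions shown share their class: either one, taken from left to right as drawn, is a Diels-Alder reaction of a 2-pyrone with an alkyne.

The single change between the two structures is the group on C8: the methylthio member bears a methylthio group there, bonded through sulfur, and the trifluoromethyl member a trifluoromethyl group, bonded through carbon. On the left-hand side of each reaction stand two molecules. One is the same pyrone in both members, a six-membered ring of the ring oxygen, the carbonyl carbon, C5, C7, C1 and C4, with a trifluoromethyl group on C5. The other is a terminal alkyne, with C8 triply bonded to C2 and a hydrogen on C2. On the right-hand side of each stands one molecule, a bicyclic lactone. C4 and C5 are its bridgeheads, linked by three bridges of two atoms each: C1 and C7; C2 and C8; the ring oxygen and the carbonyl carbon. In both reactions the right-hand side has two bonds that the left-hand side lacks: C5-C8 forms and C4-C2 forms. No link between two atoms is gone. The pyrone is drawn with double bonds at C1-C4 and C5-C7, the bicyclic product with a double bond at C7-C1. C8-C2 is triple on the left-hand side and double on the right-hand side. The changed group stands directly on C8 on each side: on the left-hand side on an alkyne carbon, on the right-hand side on an alkene carbon that also carries the new bond to C5.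

Only the medium changes; the reaction energies stay electronic and at B3LYP-D3(BJ)/def2-SVP; the four numbers rest on the structures optimised in the gas phase; right-hand side less left-hand side, taken between the separate, relaxed molecules of the two sides: that is either member's reaction energy; lower means more negative or less positive, and a lower member is named only where the two differ by more than 1.0 kcal/mol. In the gas phase the methylthio member shows a reaction energy of -36.0 kcal/mol, the trifluoromethyl member one of -39.7 kcal/mol: a difference of 3.7 kcal/mol, and the trifluoromethyl member lies lower. In a conductor-like polarizable continuum model of toluene, -34.5 kcal/mol is computed as the reaction energy of the methylthio member, -38.7 kcal/mol as that of the trifluoromethyl member, so that the trifluoromethyl member lies 4.2 kcal/mol lower. On paper, the trifluoromethyl member's reaction forwards and the methylthio member's backwards add up to an exchange, whose energy is the trifluoromethyl member's reaction energy less the methylthio member's. The step from the gas phase to the conductor-like model of toluene changes the reaction energy of the methylthio member by +1.5 kcal/mol and that of the trifluoromethyl member by +1.0 kcal/mol; that takes the difference from -3.7 kcal/mol to -4.2 kcal/mol: a change of 0.5 kcal/mol. The count for this class covers 533 pairs built from 315 reactions: the median sizes are 1.1 kcal/mol for the shift of a reaction energy and 0.3 kcal/mol for the change of a difference; in eight pairs out of ten the change stays at 0.5 kcal/mol or less; for the 414 pairs that can be ranked in the gas phase, the ranking in the conductor-like model of toluene is the same in 395, reversed in none and too close to call in 19; this pair is part of that count. If the pair is a new one of this class, the difference in the conductor-like model of toluene can be put equal to the one in the gas phase, a rule that is off by 0.5 kcal/mol or less eight times out of ten; in 395 of the 414 ranked pairs the lower member stays the same; for a single reaction energy the median shift is 1.1 kcal/mol, two times the difference's 0.3 kcal/mol or more; agreement between the two settings is counted; the accuracy of the continuum model is a separate matter. This pair: a change of 0.5 kcal/mol in the difference, within the 0.5 kcal/mol that covers eight pairs in ten; the ranking is the same both times: the trifluoromethyl member lies lower in the gas phase and in the conductor-like model of toluene.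

How often such an estimate holds was counted on some computed cases of the class; for further cases it may hold less often.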